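Look at the reaction as drawn, `C/[CH:8]=[N+:6](/C)[O-:7].CO/[CH:3]=[CH:1]/C#N>>CO[C@H:3]1[O:7][N:6](C)[C@@H:8](C)[C@@H:1]1C#N`, and find the bonds you have to make: C8-C1 forms and O7-C3 forms. What else has to change? C8-N6 drops to a single bond and C1-C3 drops to a single bond, and the drawing shows no bond breaking outright. Where do the groups stand? C8 and N6 each carry a methyl group, C3 carries the methoxy group and C1 the cyano group. In the product, C3, O7, N6, C8 and C1 make up a ring of five atoms.

As drawn, from left to right, this step is a 1,3-dipolar cycloaddition of a nitrone to an alkene.

The saddle point of this step and the minima on both sides were optimised at B3LYP-D3(BJ)/def2-SVP. At the saddle point the reacting atoms form a ring of five atoms, and its shape is endo, with the cyano group as the reference group. Every other level is a single point on those structures. Two questions are open. How high is the barrier at each level? And how far does the number differ from level to level?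

What follows is electronic energy at B3LYP-D3(BJ)/def2-SVP in the gas phase, with each barrier counted from the separated molecules, wherever nothing else is named.

Take the shifts before the barriers themselves. Begin with the two levels whose names open like the geometry's own. For the first of these, set against B3LYP-D3(BJ)/def2-SVP, B3LYP/6-31G(d)//B3LYP-D3(BJ)/def2-SVP raises the barrier, counted from the separated molecules, by 8.7 kcal/mol; both barriers are in electronic energy in the gas phase. For the second, set against B3LYP-D3(BJ)/def2-SVP, B3LYP-D3(BJ)/def2-TZVP//B3LYP-D3(BJ)/def2-SVP raises the barrier, counted from the separated molecules, by 5.7 kcal/mol; both barriers are in electronic energy in the gas phase. Now turn to the pair that shares one name and differs in basis set. For the first of that pair, set against B3LYP-D3(BJ)/def2-SVP, ωB97X-D/6-311+G(d,p)//B3LYP-D3(BJ)/def2-SVP raises the barrier, counted from the separated molecules, by 5.4 kcal/mol; both barriers are in electronic energy in the gas phase. For its partner, set against B3LYP-D3(BJ)/def2-SVP, ωB97X-D/def2-TZVP//B3LYP-D3(BJ)/def2-SVP raises the barrier, counted from the separated molecules, by 7.6 kcal/mol; both barriers are in electronic energy in the gas phase. One level remains, and for it, set against B3LYP-D3(BJ)/def2-SVP, ωB97M-V/def2-TZVP//B3LYP-D3(BJ)/def2-SVP raises the barrier, counted from the separated molecules, by 4.4 kcal/mol; both barriers are in electronic energy in the gas phase.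

Now you can ask for the barriers themselves, in the same order. Your reference is a 4.9 kcal/mol barrier at B3LYP-D3(BJ)/def2-SVP in the gas phase, in electronic energy, above the separated molecules. The first of the other levels carries a 13.6 kcal/mol barrier at B3LYP/6-31G(d)//B3LYP-D3(BJ)/def2-SVP in the gas phase, in electronic energy, above the separated molecules. Next in line stands a 10.6 kcal/mol barrier at B3LYP-D3(BJ)/def2-TZVP//B3LYP-D3(BJ)/def2-SVP in the gas phase, in electronic energy, above the separated molecules. The pair opens with a 10.3 kcal/mol barrier at ωB97X-D/6-311+G(d,p)//B3LYP-D3(BJ)/def2-SVP in the gas phase, in electronic energy, above the separated molecules. Its partner shows a 12.5 kcal/mol barrier at ωB97X-D/def2-TZVP//B3LYP-D3(BJ)/def2-SVP in the gas phase, in electronic energy, above the separated molecules. The remaining level carries a 9.3 kcal/mol barrier at ωB97M-V/def2-TZVP//B3LYP-D3(BJ)/def2-SVP in the gas phase, in electronic energy, above the separated molecules.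

How does the product stand against the two reactants? Your reference here is a -27.6 kcal/mol reaction energy at B3LYP-D3(BJ)/def2-SVP in the gas phase, in electronic energy, between the separate, relaxed molecules of the two sides. The first of the other levels carries a -22.6 kcal/mol reaction energy at B3LYP/6-31G(d)//B3LYP-D3(BJ)/def2-SVP in the gas phase, in electronic energy, between the separate, relaxed molecules of the two sides. Next in line stands a -21.0 kcal/mol reaction energy at B3LYP-D3(BJ)/def2-TZVP//B3LYP-D3(BJ)/def2-SVP in the gas phase, in electronic energy, between the separate, relaxed molecules of the two sides. The pair opens with a -30.3 kcal/mol reaction energy at ωB97X-D/6-311+G(d,p)//B3LYP-D3(BJ)/def2-SVP in the gas phase, in electronic energy, between the separate, relaxed molecules of the two sides. Its partner shows a -28.4 kcal/mol reaction energy at ωB97X-D/def2-TZVP//B3LYP-D3(BJ)/def2-SVP in the gas phase, in electronic energy, between the separate, relaxed molecules of the two sides. The remaining level carries a -33.4 kcal/mol reaction energy at ωB97M-V/def2-TZVP//B3LYP-D3(BJ)/def2-SVP in the gas phase, in electronic energy, between the separate, relaxed molecules of the two sides.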